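In `C/[CH:6]=[N:2]\[C:8](C)(N)[NH2:7]>>C[C@@H:6](/[N:2]=[C:8](/C)N)[NH2:7]` the bond to make is N7-C6 and the bond to break is C8-N7. The steps of one class all share one pattern of changing bonds between the same elements; in this step a carbon-nitrogen bond forms, a carbon-nitrogen bond breaks, a carbon-nitrogen single bond becomes a double bond and a carbon-nitrogen double bond becomes a single bond; the members are steps that start from one molecule, taken from a public data set and computed anew. For the class it counts which bonds change and which of them share an atom, nothing else in the molecule; no member has more than 10 non-hydrogen atoms.

The reactant is an open-chain imine with four carbons and three nitrogens. C6 carries a methyl group and a hydrogen, and a double bond joins it to N2. N2 bears no hydrogen and has a single bond to C8. C8 has four non-hydrogen neighbours: N2, a methyl group, the amino nitrogen N7 and a second amino group that carries no label. N7 has two hydrogens, and C8 is its one bonding partner among the heavy atoms. C6 and C8 both stand on N2, so the amino group of N7 changes carbon within the one molecule, from C8 to C6, and no outside partner takes part. At the saddle point the reacting atoms C6, N2, C8 and N7 form a ring of four atoms. C6-N2 drops to a single bond, and C8-N2 rises to a double bond. The product is an amidine: C8 now bears N2 by its double bond, the methyl group and one amino group, while C6 bears N7, N2, a methyl group and a hydrogen, and is drawn as a stereocentre.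

The two barriers are taken from the minimum at the reactant end of the path; one level serves throughout, B3LYP-D3(BJ)/def2-SVP in the gas phase, for geometries and harmonic frequencies too; in this class one molecule passes through the saddle point. No vibration is ever at rest; what all of them keep at absolute zero is the zero-point energy, and its change enters the barrier. This step's barrier: 52.4 kcal/mol in electronic energy, 51.0 kcal/mol with zero-point energy; the correction is -1.4 kcal/mol. Among 99 steps of this class the correction runs from -2.5 kcal/mol to -0.8 kcal/mol in four cases of five, with -1.6 kcal/mol as its median; the step told here lies inside that range. To estimate a further step of this class, take 1.6 kcal/mol off its electronic barrier and expect to be within 0.9 kcal/mol, as for at least four in five counted steps. On this step the rule predicts 50.8 kcal/mol, the calculation finds 51.0 kcal/mol, 0.2 kcal/mol away, inside the margin.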